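Which groups sit on the reacting atoms? In `O=[C:5]1[CH2:3][C@@:2](C2CCC2)(C(F)(F)F)[O:8]1>>O=[C:5]=[CH2:3].FC(F)(F)[C:2](C1CCC1)=[O:8]`, C2 bears a trifluoromethyl group and a cyclobutyl group, and it is a stereocentre. Next to it stands C3, a methylene carbon with two hydrogens and no other substituent. C5 is a carbonyl carbon, and its exocyclic oxygen carries no label. O8 is the ring oxygen, and it bears nothing beyond its two ring neighbours. The step drawn here, read from left to right, is a [2+2] cycloreversion of a beta-lactone to a ketene and a carbonyl compound.

What is the reactant? `O=[C:5]1[CH2:3][C@@:2](C2CCC2)(C(F)(F)F)[O:8]1` is a cyclic ester, and its lactone ring has four members. The ring runs from C5 through C3 and C2 to O8 and back to C5, so O8 links the carbonyl carbon C5 to C2. The cyclobutyl group is a second ring, all of carbon, attached to C2 by a single bond. None of its bonds stands among those that change.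

Which bonds break? Two ring bonds break: C3-C2 and O8-C5. These two share no atom, so the lactone ring comes apart into two fragments of two ring atoms each, one holding C3 and C5, the other holding C2 and O8.

What is new in the products? C3-C5 rises to a double bond. With the carbonyl oxygen still on C5, this makes the ketene `[CH2:3]=[C:5]=O`, in which C3 is the methylene end. C2-O8 rises to a double bond. This makes the ketone `[O:8]=[C:2](C1CCC1)C(F)(F)F`, in which C2 bears the trifluoromethyl group and the cyclobutyl group and is no stereocentre.

Both barriers are electronic energies in the gas phase, counted from the reactant at its lowest located minimum, on geometries from B3LYP-D3(BJ)/def2-SVP. This step's barrier is 56.1 kcal/mol at B3LYP-D3(BJ)/def2-SVP and 59.4 kcal/mol at ωB97M-V/def2-TZVP: it moves by +3.3 kcal/mol. In its class, 161 steps computed alike, the same change comes to +5.4 kcal/mol in the median and to between +3.5 kcal/mol and +7.9 kcal/mol in eight of ten: this step lies under the lower end of that span. Add the class's median to a barrier at B3LYP-D3(BJ)/def2-SVP: in eight of ten or more of these steps the sum lay within 2.5 kcal/mol of the barrier at ωB97M-V/def2-TZVP; on a next step of the class allow for as much. On this step itself 56.1 kcal/mol with the median added gives 61.5 kcal/mol, 2.1 kcal/mol from the 59.4 kcal/mol at ωB97M-V/def2-TZVP: within that allowance.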